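In `C/[N+:3]([O-:2])=[CH:7]/C#N.N#C[C:5]#[C:1]C#N>>C[N:3]1[O:2][C:1](C#N)=[C:5](C#N)[C@H:7]1C#N`, the left-hand molecule is a nitrone. N3 carries a methyl group and the formal positive charge, O2 is bonded to N3 and carries the formal negative charge, and N3 is double-bonded to C7. C7 carries one hydrogen and a cyano group. The other molecule is dicyanoacetylene: C1 and C5 are joined by a triple bond, and each of them carries a cyano group.

Which atoms are on offer for new bonds? The nitrone presents a chain of three atoms, O2, N3 and C7, with O2 and C7 at its ends. The alkyne presents two atoms, C1 and C5. As drawn, each end of the chain ends up bonded to one alkyne carbon: C7 to C5, and O2 to C1.

What does the product look like? It has a ring of five atoms, running N3, O2, C1, C5, C7 and back to N3. The methyl group stays on N3. C1 and C5 each keep their cyano group, and C7 keeps its cyano group and its hydrogen. C7 now has four different neighbours and is drawn as a stereocentre. The formal charges are gone.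

Which bonds change? Two bonds form, C7-C5 and O2-C1. C7-N3 drops to a single bond, and C5-C1 drops to a double bond, which is the one multiple bond left in the ring. None of the drawn bonds breaks.

What do the reacting atoms look like at the saddle point? In the calculation they form a ring of five atoms.

Each number in a solvent rests on single points at the gas-phase geometries, in electronic energy at B3LYP-D3(BJ)/def2-SVP, and is set against the gas phase; the barrier is counted from the complex of the two partners; up to 0.5 kcal/mol counts as about the same. The calculation gives the closure of this ring a barrier of 15.3 kcal/mol in the gas phase.

For acetonitrile, the conductor-like model lowers the barrier by 1.1 kcal/mol; SMD lowers it by 1.4 kcal/mol. For toluene, the conductor-like model lowers the barrier by 0.6 kcal/mol; SMD lowers it by 0.4 kcal/mol: the second counts as about the same as in the gas phase. Acetonitrile and toluene leave the barrier about where the other does, 0.5 kcal/mol apart, both in the conductor-like model.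

The charges are IAO charges. The labelled atoms are O2, N3 and C7 of the nitrone and C1 and C5 of the alkyne: C7-C5 and O2-C1 form, C7-N3 drops to a single bond, and C5-C1 drops to a double bond. Signs aside, the labelled atoms bear 0.20 e less charge at the transition state than at the reactant end of the path. Of every 100 steps computed alike whose labelled atoms bear over 0.10 e less charge, signs aside, at the transition state, acetonitrile in the conductor-like model lowers the barrier in 31, leaves it about the same in 37 and raises it in 32: this step is one of the 31 with the lower barrier; in SMD acetonitrile lowers this step's barrier.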